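Look at what the drawing puts around the boron: `CO[B:1](OC)[C@H:7]1[CH:5]=[CH:2][CH:3]=[C:6]1OC>>CO[B:1](OC)[C@@H:5]1[CH:7]=[C:6](OC)[CH:3]=[CH:2]1`. On the left, boron carries two methoxy groups and stands on C7. C7 holds the boron, one hydrogen and its two ring neighbours, C5 and C6. C6 bears a methoxy group and has a double bond to C3, while C5 bears only hydrogen and has a double bond to C2. The ring has five carbon atoms. On the right, boron stands on C5 and the methoxy group is still on C6.

Which bonds must change? B1-C5 forms and B1-C7 breaks. C7-C6 rises to a double bond, and so does C2-C3. C5-C2 and C3-C6 each drop to a single bond.

The step drawn here, read from left to right, is a [1,5]-sigmatropic shift of a boryl group around a cyclopentadiene ring.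

So what would you expect from these structures alone? The forecaster reasoned that the vacant p orbital on boron should accept density from the shifting bond and ease the migration. It also reasoned that the two methoxy groups on boron should donate lone-pair density into that same orbital and slow the shift. For the two ends of the step, the forecaster expected the isomers to lie close in energy, with the product slightly favoured. It reasoned that the product should gain by moving the methoxy-bearing carbon further from the boron-bearing carbon.

Now for the calculation. What follows is electronic energy at ωB97M-V/def2-TZVP on geometries from B3LYP-D3(BJ)/def2-SVP in the gas phase, with each barrier counted from the reactant at its lowest located minimum, wherever nothing else is named. For this shift the calculation arrives at a 15.6 kcal/mol barrier above the reactant at its lowest located minimum, in electronic energy at ωB97M-V/def2-TZVP//B3LYP-D3(BJ)/def2-SVP in the gas phase. The blind forecast of 19.0 kcal/mol for the barrier in electronic energy above the reactant at its lowest located minimum at ωB97M-V/def2-TZVP//B3LYP-D3(BJ)/def2-SVP in the gas phase turned out 3.4 kcal/mol too high.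

From where do you count? You have two zeros to look at: the reactant at its lowest located minimum, and the minimum at the reactant end of the path. Counted from that end of the path, the same saddle point carries a 13.2 kcal/mol barrier above the minimum at the reactant end of the path, in electronic energy at ωB97M-V/def2-TZVP//B3LYP-D3(BJ)/def2-SVP in the gas phase.

What happens if you keep the structures and change the level? With the saddle point and the minima on both sides kept as optimised at B3LYP-D3(BJ)/def2-SVP, the barrier in electronic energy above the reactant at its lowest located minimum in the gas phase comes to 14.6 kcal/mol at B3LYP-D3(BJ)/def2-SVP, 14.9 kcal/mol at B3LYP-D3(BJ)/6-31G(d), 11.4 kcal/mol at PBE0-D3(BJ)/def2-SVP, 15.6 kcal/mol at ωB97X-D/def2-TZVP and 15.6 kcal/mol at ωB97M-V/def2-TZVP. Take the level of the geometries as your reference, and set two of the others beside it. In electronic energy in the gas phase, the change from B3LYP-D3(BJ)/def2-SVP to B3LYP-D3(BJ)/6-31G(d)//B3LYP-D3(BJ)/def2-SVP moves the barrier, counted from the reactant at its lowest located minimum, by 0.3 kcal/mol: the two values count as about the same. Next, in electronic energy in the gas phase, the change from B3LYP-D3(BJ)/def2-SVP to PBE0-D3(BJ)/def2-SVP//B3LYP-D3(BJ)/def2-SVP lowers the barrier, counted from the reactant at its lowest located minimum, by 3.2 kcal/mol.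

And where does the step lead? The path has a reaction energy that comes to -1.5 kcal/mol between the minima at the two ends of the path, in electronic energy at ωB97M-V/def2-TZVP//B3LYP-D3(BJ)/def2-SVP in the gas phase. The step shows a reaction energy that comes to -0.8 kcal/mol between the minima at the two ends of the path, in electronic energy at B3LYP-D3(BJ)/def2-SVP in the gas phase. The two isomers have a reaction energy that comes to 0.9 kcal/mol between the reactant and the product, each at its lowest located minimum, in electronic energy at ωB97M-V/def2-TZVP//B3LYP-D3(BJ)/def2-SVP in the gas phase. The blind forecast of -2.0 kcal/mol for the reaction energy in electronic energy between the reactant and the product, each at its lowest located minimum at ωB97M-V/def2-TZVP//B3LYP-D3(BJ)/def2-SVP in the gas phase turned out 2.9 kcal/mol too low.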